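Student: When someone quotes "the barrier" for this cycloaddition, which number do they mean?

Tutor: Let us start with the structures as drawn. The diene is `CS(=O)(=O)[C:9]([CH:7]=[CH2:2])=[CH2:3]`. Its inner carbon C9 bears a methylsulfonyl group, and its two methylene ends are C2 and C3. The other molecule, `O=C1OC[CH:4]=[CH:5]1`, is a five-membered lactone. Its double bond C4-C5 lies in the ring, with C5 next to the carbonyl carbon and C4 next to the ring methylene group. Two bonds form: C2-C4 forms and C3-C5 forms. C7-C9 rises to a double bond, while C2-C7, C9-C3 and C4-C5 each drop to a single bond. The reacting atoms make a ring of six atoms at the transition state, which is endo, and the product is `CS(=O)(=O)C1=CC[C@@H]2COC(=O)[C@@H]2C1`.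

Before any number, here is what a forecaster who saw only the structures made of them. The forecaster reasoned that the sulfonyl group makes the diene a poor electron donor. It reasoned that the conjugated ester leaves the lactone short of electrons as well, so that neither partner should push the other along. The forecaster thought the rigid cyclic ester would react less readily than an open-chain one. It expected the climb to stand toward the upper end for reactions of this type. For the reaction energy, the forecaster reasoned that trading two pi bonds for two sigma bonds should release energy. It thought the fused rings would take some of that back, and that conjugation of the new alkene with the sulfonyl group would return some of it.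

Now a convention is needed: energies are given in electronic energy at ωB97M-V/def2-TZVP//B3LYP-D3(BJ)/def2-SVP in the gas phase, unless something else is named, and a barrier is counted from the separated molecules. For the height of the saddle point, the calculation gives a barrier in electronic energy above the separated molecules at ωB97M-V/def2-TZVP//B3LYP-D3(BJ)/def2-SVP in the gas phase that comes to 16.7 kcal/mol. The blind forecast of 22.0 kcal/mol for the barrier in electronic energy above the separated molecules at ωB97M-V/def2-TZVP//B3LYP-D3(BJ)/def2-SVP in the gas phase was 5.3 kcal/mol too high. The product side comes with a reaction energy in electronic energy between the separate, relaxed molecules of the two sides at ωB97M-V/def2-TZVP//B3LYP-D3(BJ)/def2-SVP in the gas phase that comes to -48.1 kcal/mol. On that second quantity, the blind forecast of -33.0 kcal/mol for the reaction energy in electronic energy between the separate, relaxed molecules of the two sides at ωB97M-V/def2-TZVP//B3LYP-D3(BJ)/def2-SVP in the gas phase was 15.1 kcal/mol too high.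

The same saddle point carries other numbers too. Keeping the geometries and changing only the level, on the geometries optimised at B3LYP-D3(BJ)/def2-SVP, the saddle point's and those of the minima on both sides, the barrier in electronic energy above the separated molecules in the gas phase comes to 9.1 kcal/mol at B3LYP-D3(BJ)/def2-SVP, 13.7 kcal/mol at M06-2X/6-311+G(d,p), 11.6 kcal/mol at PBE0-D3(BJ)/def2-TZVP, 17.9 kcal/mol at ωB97X-D/def2-TZVP and 16.7 kcal/mol at ωB97M-V/def2-TZVP. Read as shifts, set against B3LYP-D3(BJ)/def2-SVP, PBE0-D3(BJ)/def2-TZVP//B3LYP-D3(BJ)/def2-SVP raises the barrier, counted from the separated molecules, by 2.5 kcal/mol, both in electronic energy in the gas phase. Next, set against B3LYP-D3(BJ)/def2-SVP, M06-2X/6-311+G(d,p)//B3LYP-D3(BJ)/def2-SVP raises the barrier, counted from the separated molecules, by 4.6 kcal/mol, both in electronic energy in the gas phase. Then, set against B3LYP-D3(BJ)/def2-SVP, ωB97X-D/def2-TZVP//B3LYP-D3(BJ)/def2-SVP raises the barrier, counted from the separated molecules, by 8.8 kcal/mol, both in electronic energy in the gas phase.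

The medium is the remaining variation. For toluene, going from the gas phase to a conductor-like polarizable continuum model of toluene at B3LYP-D3(BJ)/def2-SVP, in electronic energy, moves the barrier, counted from the separated molecules, by 0.3 kcal/mol, which counts as about the same, and going from the gas phase to the SMD (solvation model based on density) continuum model of toluene at B3LYP-D3(BJ)/def2-SVP, in electronic energy, moves the barrier, counted from the separated molecules, by 0.6 kcal/mol, which counts as about the same. For acetonitrile, going from the gas phase to a conductor-like polarizable continuum model of acetonitrile at B3LYP-D3(BJ)/def2-SVP, in electronic energy, moves the barrier, counted from the separated molecules, by 0.5 kcal/mol, which counts as about the same, and going from the gas phase to the SMD (solvation model based on density) continuum model of acetonitrile at B3LYP-D3(BJ)/def2-SVP, in electronic energy, moves the barrier, counted from the separated molecules, by 0.1 kcal/mol, which counts as about the same.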